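`C[N:10]1[C:2](=[O:3])[C:7](=O)[CH:1]=[C:9]1C(F)(F)F>>C/[N:10]=[C:9](\C(F)(F)F)[CH:1]=[C:7]=O.[C-:2]#[O+:3]`

`C[N:10]1[C:2](=[O:3])[C:7](=[O:5])[CH:1]=[C:9]1c1ccc(Cl)cc1>>C/[N:10]=[C:9](\c1ccc(Cl)cc1)[CH:1]=[C:7]=[O:5].[C-:2]#[O+:3]`

The two reactions shown share their class: either one, taken from left to right as drawn, is a loss of carbon monoxide from a pyrrole-2,3-dione to an imidoylketene.

The trifluoromethyl member and the 4-chlorophenyl member have the same kind of ring on the left-hand side: a five-membered ring of N10, C2, C7, C1 and C9, with a methyl group on N10, carbonyl groups at C2 and C7, and a double bond between C1 and C9. On the right-hand side of each stand two molecules: an open chain and carbon monoxide, which is made up of C2 and O3. The open chain runs from the methyl group through N10, C9 and C1 to C7, which ends in its carbonyl oxygen. Two bonds are gone in both reactions, N10-C2 and C2-C7, and the ring is gone with them. No two atoms are bonded on the right that are unbonded on the left. What the right-hand side has in their place are bonds of a new order. N10-C9 rises to a double bond. C1-C9 drops to a single bond. C7-C1 rises to a double bond. C2-O3, drawn double on the left, is drawn triple on the right, with a formal charge on each of its atoms. The one group that is changed stands on C9 on both sides: a trifluoromethyl group in the one member, a 4-chlorophenyl group in the other. C9 is itself an atom whose bonds change, and on the left-hand side it is bonded to N10, one end of a broken bond. In the 4-chlorophenyl group, the chlorine stands para to the ring carbon bonded to C9.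

Structures are not part of the comparison: reactants and products are those optimised at B3LYP-D3(BJ)/def2-SVP for both levels; gas phase and electronic energy are common to the four reaction energies; two reaction energies within 1.0 kcal/mol of each other are too close to call; otherwise the more negative one is named as the lower; a reaction energy is, for both members, the difference between the separate, relaxed molecules of the two sides, left-hand side subtracted from right-hand side.

The trifluoromethyl member's reaction energy at M06-2X/def2-TZVP amounts to 28.0 kcal/mol, the 4-chlorophenyl member's to 30.6 kcal/mol; the two differ by 2.6 kcal/mol, with the trifluoromethyl member the lower.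

The reaction energies at ωB97M-V/def2-TZVP are 28.5 kcal/mol (the trifluoromethyl member) and 30.6 kcal/mol (the 4-chlorophenyl member), so that the trifluoromethyl member lies 2.1 kcal/mol lower.

On paper, the 4-chlorophenyl member's reaction forwards and the trifluoromethyl member's backwards add up to an exchange, whose energy is the 4-chlorophenyl member's reaction energy less the trifluoromethyl member's.

From M06-2X/def2-TZVP to ωB97M-V/def2-TZVP, +0.5 kcal/mol is the shift of the trifluoromethyl member's reaction energy and 0.0 kcal/mol that of the 4-chlorophenyl member's; the difference reads +2.6 kcal/mol at M06-2X/def2-TZVP and +2.1 kcal/mol at ωB97M-V/def2-TZVP and so changes by 0.5 kcal/mol.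

For 202 pairs from 139 reactions of the class, a pair's difference changes by a median of 0.3 kcal/mol, against 0.3 kcal/mol for a reaction energy alone, both as sizes; in eight pairs out of ten the change is 0.7 kcal/mol or less; 144 pairs can be ranked at M06-2X/def2-TZVP, and at ωB97M-V/def2-TZVP the ranking is unchanged in 136, reversed in none and lost, as too close, in 8; that count includes this pair.

If a further pair from the class is to be judged, estimate the difference at ωB97M-V/def2-TZVP by the one at M06-2X/def2-TZVP; eight times out of ten the two lie within 0.7 kcal/mol; the lower member stays the lower in 136 of 144 pairs that can be ranked; single reaction energies are shifted no more than differences in this class: 0.3 kcal/mol against 0.3 kcal/mol in the median; what is measured is the change of level, not the error of either level.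

For this pair the rule is off by 0.5 kcal/mol, a miss within the 0.7 kcal/mol that covers eight pairs in ten; the trifluoromethyl member stays the lower member, at M06-2X/def2-TZVP and at ωB97M-V/def2-TZVP.

How often such an estimate holds was counted on some computed cases of the class; for further cases it may hold less often.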